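Every bond stays in place from start to end, and I draw both ends alike: `[cH:3]1cncc2n[c:5]([O:2]C3(C(O)=O)CCC3)[n:1]([c:10]21)-[c:4]1[c:8]2c(c(C3CC3)c[cH:9]1)ccc[cH:7]2`. I begin with the ring systems. An imidazole ring is fused to a pyridine ring, and N1 and C10 both belong to the imidazole ring. N1 carries a naphthalene through C4. A cyclopropyl group sits on the same naphthalene ring as C4, at the carbon across from it. C5 carries O2, and O2 leads to a cyclobutane carbon that also holds a carboxylic acid. Both energies and geometries were obtained with OrbMol v2, a neural network potential. The moving bond is N1-C4, the single link between the two ring systems. The motion is a biaryl-type turn through the plane. Now I list the neighbours. Of the four atoms beside the axis, C8 belongs to a fused ring, C9 bears a hydrogen, C5 bears an ether oxygen and C10 belongs to a fused ring. I also mark three hydrogens. H9 sits on C9. H7 sits on the second naphthalene ring, on the carbon beside C8. H3 sits on the pyridine ring, on the carbon beside C10.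

The drawing leaves several things open. Which edge meets which when the rings pass through one plane? In the flat form C5 lines up with C9, and C10 with C8. How far does the turn go at each stage? The twist about N1-C4 is about 65° at the outset, 21° at the top and about 85° at the finish. The torsion C5-N1-C4-C8 is 161° at the top. What happens to the bond itself along the way? At the outset N1-C4 is 1.42 Å, at the top 1.45 Å, at the finish 1.43 Å. And what happens to the angle at C4? At the outset the angle N1-C4-C8 is 119°, at the top 126°, at the finish 119°. Which atoms meet on each edge? Where C5 passes C9, the nearest approach is O2···H9 at 2.09 Å. On the edge where C10 faces C8, the closest contact at the top is H3···H7 at 1.71 Å. I note where the numbers come from. The potential mimics ωB97M-V with def2-TZVPD. Now I turn to the energies. Gas-phase electronic energy is meant, counted from the first minimum. The turn makes a climb of 28.5 kcal/mol to the saddle point. The path was traced from one initial conformer. How do the two ends compare? The end minus the start comes to 0.1 kcal/mol, and the two count as level. I mark the boundary of this walk. Only this passage was computed, not the one that brings C5 past C8.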